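The bonds to make and unmake in `CC/[C:9]([C:4](=[OH+])[CH:2]=[CH2:5])=[CH:6]\F>>CC[C:9]1=[C:4](O)[CH+:2][CH2:5][C@H:6]1F` are C5-C6, C5-C2 and C9-C6. As drawn, from left to right, this step is a Nazarov cyclisation.

Start with the reactant. Its backbone has five carbons in a row: C6, C9, C4, C2, C5. C4 stands in the middle and is double-bonded to the oxygen, which bears a hydrogen and the formal positive charge of the molecule, so this is a protonated ketone. On one side of C4 is C2, a carbon with one hydrogen, double-bonded to C5, a methylene end. On the other side is C9, which bears an ethyl group and is double-bonded to C6, and C6 carries one hydrogen and one fluorine. A double bond therefore stands on each side of the carbon with the oxygen, and the two ends of the backbone are C5 and C6.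

C5-C6 is the new bond, and it closes a five-membered ring of C2, C4, C5, C6 and C9. C5-C2 drops to a single bond, and C9-C6 drops to a single bond. As drawn, no bond breaks in this step and no atom leaves. The ethyl group stays on C9, the oxygen on C4 and the fluorine on C6. The ring of the product holds one carbon-carbon double bond, running from the carbon with the ethyl group to the carbon with the oxygen, and that oxygen is now a neutral hydroxyl group. The positive charge stands on C2, a ring carbon with one hydrogen. C5 is a ring methylene, and C6, bearing hydrogen and fluorine, is a stereocentre with a defined configuration as drawn.

Barriers from the reactant at its lowest located minimum, in electronic energy, in the gas phase, on geometries optimised at B3LYP-D3(BJ)/def2-SVP. This step's barrier is 18.5 kcal/mol at B3LYP/def2-SVP and 17.6 kcal/mol at B3LYP-D3(BJ)/def2-SVP: it moves by -0.9 kcal/mol. Among the 133 steps of its class computed alike the median move is -1.4 kcal/mol; between -2.2 kcal/mol and -0.6 kcal/mol lie eight of ten: this step lies inside that span. In eight of ten or more of these steps the class's median, added to the barrier at B3LYP/def2-SVP, gave the barrier at B3LYP-D3(BJ)/def2-SVP to within 0.8 kcal/mol: on a next step of the class computed alike allow for that much. This step's own sum, 17.1 kcal/mol, misses its barrier at B3LYP-D3(BJ)/def2-SVP by 0.5 kcal/mol: within the allowance; taken as it is, the barrier at B3LYP/def2-SVP misses that at B3LYP-D3(BJ)/def2-SVP by 0.9 kcal/mol; this step is itself among the 133 steps counted.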